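Start with what the drawing holds: `Cl[C:4][CH2:7]C1CCC1>>Cl/[CH:4]=[CH:7]\C1CCC1`. C4 carries the chlorine and no hydrogen. C7, its neighbour, carries H7, another hydrogen and the cyclobutane ring. That ring has four carbon atoms and is drawn alike on both sides. The step drawn here, read from left to right, is a 1,2-shift of hydrogen in a singlet carbene.

What has to change? H7-C4 forms and H7-C7 breaks. C7-C4 rises to a double bond. The drawing ends there, and it leaves the important things open. Where does the hydrogen stand at the top of the barrier? What has to be known to judge that?

Two reference distances are needed. The bond to be broken starts from an H7-C7 distance of 1.11 Å at the reactant end of the path, and the bond to be made ends at an H7-C4 distance of 1.09 Å at the product end of the path. Between these, the optimised saddle point has 1.35 Å for H7-C4 and 1.29 Å for H7-C7 at the transition state.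

Distances are one measure, and bond orders are another. A word on the terms: the charges are IAO charges and the bond orders are of Wiberg's kind, in the IAO basis, at B3LYP-D3(BJ)/def2-SVP. How far has each bond come? The calculation finds an H7-C4 bond order of 0.42 at the transition state beside an H7-C7 bond order of 0.49. H7-C4 stands at 42% of its change in bond order, and H7-C7 stands at 45% of its change in bond order. What of the bond between the two carbons? The same structure has a C7-C4 bond order of 1.44.

Where between reactant and product does this structure lie? The saddle point is central, and the path has a single stage.

Does charge shift between the two carbons as the hydrogen moves? The computed values place C7 with a charge of -0.27 e at the reactant end of the path beside C7 with a charge of -0.13 e at the transition state. For the other carbon they place C4 with a charge of -0.15 e at the reactant end of the path beside C4 with a charge of -0.27 e at the transition state.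

Only the energies remain: how high is the climb, and where does the step end? For these, barriers are counted from the reactant at its lowest located minimum; unless something else is named they are given in free energy (low modes after Grimme, 1 M), in the gas phase, at ωB97M-V/def2-TZVP//B3LYP-D3(BJ)/def2-SVP. The calculation gives a barrier of 6.6 kcal/mol in free energy (low modes after Grimme, 1 M) above the reactant at its lowest located minimum at ωB97M-V/def2-TZVP//B3LYP-D3(BJ)/def2-SVP in the gas phase. The step ends with a -57.1 kcal/mol reaction energy in free energy (low modes after Grimme, 1 M) between the separate, relaxed molecules of the two sides at ωB97M-V/def2-TZVP//B3LYP-D3(BJ)/def2-SVP in the gas phase.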